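`CC(C)/[CH:3]=[S+:2]/[O-:8].C[C:6](C(F)(F)F)=[CH2:9]`

The ring of atoms in which the bonds change is made up of C3, S2, O8, C6 and C9: at the saddle point of this step the reacting atoms form a ring of five atoms, and the reaction as drawn is `CC(C)/[CH:3]=[S+:2]/[O-:8].C[C:6](C(F)(F)F)=[CH2:9]>>CC(C)[C@@H:3]1[S:2][O:8][C@@:6](C)(C(F)(F)F)[CH2:9]1`.

I read it the way I read any scheme, one partner at a time. On the left stands a chain of three atoms, C3, S2 and O8. C3 carries a hydrogen and an isopropyl group and is drawn with a double bond to S2. S2 bears a formal plus charge, and O8, at the end of the chain, a formal minus charge. The other partner has a carbon-carbon double bond: C9 is a bare methylene end, and C6 carries a methyl group and a trifluoromethyl group.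

Now look at the ends. The chain offers C3 and O8, the double bond offers C9 and C6, and the drawing pairs them: C3 with the methylene end C9, O8 with the carbon that holds the trifluoromethyl group. So two bonds form, C3-C9 and O8-C6, in the same step. C3-S2 drops to a single bond, and C9-C6 drops to a single bond. S2-O8 is drawn single on both sides of the arrow.

What comes out is a saturated ring of five members, running from C3 through S2, O8 and C6 to C9 and back to C3. The sulfur now holds two single bonds, one to C3 and one to O8, and the product is drawn with no formal charges. C3 keeps its hydrogen and isopropyl group, C6 keeps its methyl and trifluoromethyl groups, and C9 is a ring methylene between them. The product is drawn with defined stereocentres at C3 and C6. The transition state of the step is endo. Endo and exo go by the alkene's methyl group here, and not by its trifluoromethyl group.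

How high is the barrier to this ring closure?

Each number in a solvent rests on single points at the gas-phase geometries, in electronic energy at B3LYP-D3(BJ)/def2-SVP, and is set against the gas phase; the barrier is counted from the complex of the two partners; up to 0.5 kcal/mol counts as about the same.

The calculation finds a barrier of 15.2 kcal/mol in the gas phase for this step.

In the conductor-like model acetonitrile lowers the barrier by 0.6 kcal/mol and toluene lowers it by 0.3 kcal/mol: the second counts as about the same as in the gas phase.

In SMD acetonitrile lowers the barrier by 1.3 kcal/mol and toluene lowers it by 0.5 kcal/mol: the second counts as about the same as in the gas phase.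

For acetonitrile SMD leaves the barrier 0.7 kcal/mol below the conductor-like model's, the larger of the two gaps between the models.

The charges are IAO charges.

The labelled atoms are C3, S2 and O8 of the three-atom chain and C9 and C6 of the double bond; at them C3-C9 and O8-C6 form, C3-S2 and C9-C6 drop to single bonds, and S2-O8 is drawn single on both sides.

Signs aside, the labelled atoms bear 0.37 e less charge at the transition state than at the reactant end of the path.

Of every 100 steps computed alike whose labelled atoms bear over 0.10 e less charge, signs aside, at the transition state, acetonitrile in the conductor-like model lowers the barrier in 31, leaves it about the same in 35 and raises it in 34: this step is one of the 31 with the lower barrier; in SMD acetonitrile lowers this step's barrier. Oxidised sulfur needs a larger basis than def2-SVP. On the same geometries the more reliable ωB97M-V/def2-TZVP gives this step a gas-phase barrier of 22.7 kcal/mol.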